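Look at the drawing with me: `CS[c:9]1o[cH:2][cH:3][cH:6]1.Clc1ccccc1[CH:7]=[O:4]>>CS[C@@:9]12O[C@@H:2]([CH:3]=[CH:6]1)[O:4][C@H:7]2c1ccccc1Cl`. What sits on the reacting atoms? In the furan `CS[c:9]1[cH:6][cH:3][cH:2]o1`, C9 carries the methylthio group and C2 carries a hydrogen, and the ring oxygen joins these two carbons. In the aldehyde `[O:4]=[CH:7]c1ccccc1Cl`, C7 carries the aryl ring and O4 is the carbonyl oxygen. You can see that two bonds form, C9-C7 and C2-O4. C6-C3 rises to a double bond, while C9-C6 and C3-C2 drop to single bonds, and C7-O4 drops to a single bond as well.

What is changed? Only the group on C7, an atom that gains a bond. In the 2-chlorophenyl member the chlorine sits on the ring carbon next to the one bonded to C7. The partner of the 3-cyanophenyl member is `N#Cc1cccc(C=O)c1`, with the cyano group one ring position round from there.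

From the structures alone, what would you expect? The forecaster reasoned that the aryl substituent would matter mainly through how far it lowers the acceptor orbital of the carbonyl. The cyano group should pull strongly through the ring and should bring no penalty near C7. The chlorine should pull less, and it should also press into the region of the forming C9-C7 bond. Both effects should point the same way, and the forecaster concluded that the 3-cyanophenyl member would have the lower barrier and that each effect would add to the gap.

Energies are given in electronic energy at ωB97M-V/def2-TZVP//B3LYP-D3(BJ)/def2-SVP in the gas phase and a barrier is counted from the separated molecules, unless something else is named. The blind forecast that the 3-cyanophenyl member would have the lower barrier holds: the barrier in electronic energy above the separated molecules at ωB97M-V/def2-TZVP//B3LYP-D3(BJ)/def2-SVP in the gas phase for the 2-chlorophenyl member, 23.7 kcal/mol, is higher than that for the 3-cyanophenyl member, 22.6 kcal/mol. As for the size of the difference, the blind forecast of 2.0 kcal/mol for the gap by which the 3-cyanophenyl member would lie below the other, both barriers taken in electronic energy above the separated molecules at ωB97M-V/def2-TZVP//B3LYP-D3(BJ)/def2-SVP in the gas phase, came out 0.9 kcal/mol too large, which counts as a hit. The calculation has it that the barrier in electronic energy above the separated molecules at ωB97M-V/def2-TZVP//B3LYP-D3(BJ)/def2-SVP in the gas phase of the 3-cyanophenyl member lies 1.1 kcal/mol below that of the 2-chlorophenyl member.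

What now about the transition states? Charges are IAO charges and bond orders are Wiberg bond orders in the IAO basis, at B3LYP-D3(BJ)/def2-SVP. Start at C7, where the group was changed. The two members are about the same in the share of its change in bond order that C9-C7 has made, the charge on C9, the charge on C2, the charge on C7 and the charge on O4, all at the transition state.

Then take C2-O4, the bond that O4 gains. C2-O4 stands at 55% of its change in bond order at the transition state of the 2-chlorophenyl member, and C2-O4 stands at 50% of its change in bond order at the transition state of the 3-cyanophenyl member.

How evenly do the two new bonds change? At the transition state of the 2-chlorophenyl member, C9-C7 and C2-O4 are about equally far along. And where on the path does the saddle point stand? The transition state is central in both members.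

Where does the step end? The reaction energy in electronic energy between the separate, relaxed molecules of the two sides at ωB97M-V/def2-TZVP//B3LYP-D3(BJ)/def2-SVP in the gas phase for the 2-chlorophenyl member, 2.4 kcal/mol, and that for the 3-cyanophenyl member, 1.5 kcal/mol, are about the same.

One last look at the barriers, now on the method of the geometries: the barrier in electronic energy above the separated molecules at B3LYP-D3(BJ)/def2-SVP in the gas phase for the 2-chlorophenyl member, 21.9 kcal/mol, and that for the 3-cyanophenyl member, 21.4 kcal/mol, are about the same.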